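Which bonds must be made and broken in the step `O=[C:9]([CH:3]=[N+:6]=[N-:1])[CH2:5]Cc1cccc(F)c1>>[N:1]#[N:6].O=[C:9]=[CH:3][CH2:5]Cc1cccc(F)c1`, and which molecules stand on its two sides?

The step drawn here, read from left to right, is a Wolff rearrangement.

C5-C3 is the new bond, and C5-C9 and C3-N6 are the two bonds that break. The methylene carbon C5 is bonded to C9 on the left side and to C3 on the right side. The left side is one molecule, `[N-:1]=[N+:6]=[CH:3][C:9](=O)[CH2:5]Cc1cccc(F)c1`, a diazo ketone. In it the carbonyl carbon C9 bears the oxygen and is bonded to C3 by a single bond. C3 bears one hydrogen and the diazo group, where N6 has a formal positive charge and N1 a formal negative charge. C5 begins a two-carbon chain that ends at a benzene ring with fluorine meta to the chain. The right side is two molecules. One is dinitrogen, `[N:1]#[N:6]`, made of N1 and N6: N6-N1, drawn double on the left, rises to a triple bond, and both nitrogen atoms are neutral. The other is the ketene `O=[C:9]=[CH:3][CH2:5]Cc1cccc(F)c1`. There C9-C3 rises to a double bond, C9 has one double bond to oxygen and one to C3, and C3 bears the hydrogen and C5.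

A reaction energy here is the product side's energy less the reactant side's, taken between the separate, relaxed molecules of the two sides; geometries, harmonic frequencies and energies are all computed at B3LYP-D3(BJ)/def2-SVP in the gas phase; in this class one molecule becomes two. This step's reaction energy is -20.8 kcal/mol in electronic energy and -23.6 kcal/mol with zero-point energy: a correction of -2.8 kcal/mol. Zero-point energy is what vibrations hold even at absolute zero; where one molecule splits, some of its vibrations turn into translation and rotation of the two parts, which takes from the product side's zero-point energy. For the 8,144 computed steps of whatever class in which one molecule becomes two, the largest with 24 non-hydrogen atoms, -3.8 kcal/mol is the median correction, and from -5.0 kcal/mol to -2.4 kcal/mol lie four in five; without a class to go by, the estimate is the electronic reaction energy less 3.8 kcal/mol, give or take 1.4 kcal/mol. Among 110 counted steps of this class the median correction is -2.9 kcal/mol; -3.0 kcal/mol to -2.7 kcal/mol holds four in five; the step told here stands inside that range. Knowing the class sharpens the estimate: take 2.9 kcal/mol off the electronic reaction energy of a further step to reach the one with zero-point energy, margin 0.2 kcal/mol (how far that range reaches from its median); a margin here is on the correction alone, not on the reaction energy's own accuracy. This step by the coarser rule: -24.6 kcal/mol, against -23.6 kcal/mol from the calculation, a gap of 1.0 kcal/mol, inside that rule's margin of 1.4 kcal/mol. With the class known, -20.8 kcal/mol less 2.9 kcal/mol comes to -23.7 kcal/mol, which leaves 0.1 kcal/mol to the computed -23.6 kcal/mol, inside the class's margin of 0.2 kcal/mol; of the two the class's rule lands nearer. This step's electronic reaction energy is better taken from ωB97M-V/def2-TZVP, which on the same geometries gives -32.1 kcal/mol.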